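Notes to self on the fragmentation of `C[C:7](C)([CH:9]=O)C[C:6](=O)[OH:1]`. Start with what is drawn. C7 is a quaternary carbon: it carries two methyl groups, the formyl carbon C9, and a methylene group that leads on to the acid carbon C6. C6 carries its carbonyl oxygen and the hydroxyl oxygen O1. The full labelled reaction is `C[C:7](C)(C[C:6](=O)[OH:1])[CH:9]=O>>C[C:7]1(C)C[C:6]1=O.O=[CH:9][OH:1]`. The products are a three-membered cyclic ketone, `CC1(C)CC1=O`, and formic acid, `O=CO`.

Four bonds are involved. C7-C6 forms and closes the small ring. C9-O1 forms and gives the acid product. C7-C9 breaks. C6-O1 breaks. The reacting atoms C6, C7, C9 and O1 make up a ring of four atoms at the transition state.

Next, a forecast made from the structures alone. The forecaster reasoned that the product ketone would be costly to build, so the step should run uphill and the transition state should lie late. The forecaster pictured O1 as a nucleophile and C9 as a good electrophile, so the oxygen should reach for the formyl carbon at the outset. It reasoned that C6 would swing toward C7 only at the very end, once the hydroxyl had left. The path was therefore expected to run in two stages through a single transition state, with oxygen addition in one stage and the carbon-carbon changes with ring closure in the other. The forecaster argued that a four-centre exchange with poor overlap and no acid or base help should carry a very high barrier.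

Now along the path, from the reactant end. Conventions for these notes: what follows is electronic energy at B3LYP-D3(BJ)/def2-SVP in the gas phase wherever nothing else is named, with each barrier counted from the minimum at the reactant end of the path. Also, by bond order is meant the Wiberg bond order in the IAO basis.

The thing to look at near the start of the stretch is how close O1 stands to C9 and what the two old bonds are like there. 24% into the stretch of the path in which the bonds change, the electronic energy at B3LYP-D3(BJ)/def2-SVP in the gas phase stands at 52.2 kcal/mol above the minimum at the reactant end of the path; C7-C6 is 2.15 Å long (bond order 0.08), C9-O1 is 1.98 Å long (0.17), C7-C9 is 1.94 Å long (0.71), C6-O1 is 1.43 Å long (0.92).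

Where does the top of the path sit? In the calculation, the transition state lies at 60% of the stretch of the path in which the bonds change. On that position, the blind forecast that the transition state would be late holds: judged by how far the bond changes have come, the transition state is late.

How high is it? The path's own summit corresponds to a 91.9 kcal/mol barrier in electronic energy above the minimum at the reactant end of the path at B3LYP-D3(BJ)/def2-SVP in the gas phase. A single-point energy on the same geometries yields a 94.9 kcal/mol barrier in electronic energy above the minimum at the reactant end of the path at ωB97M-V/def2-TZVP//B3LYP-D3(BJ)/def2-SVP in the gas phase. Set against these heights, the blind forecast of 65.0 kcal/mol for the barrier in electronic energy above the minimum at the reactant end of the path at B3LYP-D3(BJ)/def2-SVP in the gas phase came out 26.9 kcal/mol too low.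

What about the sequence of the two new bonds? The blind forecast that C9-O1 would change before C7-C6 along the path has the numbers leaning for it: they put C9-O1 ahead, though not by enough on every measure for a firm call. For the record of where each of them stands, C9-O1 reaches half of its change at 51% of the stretch of the path in which the bonds change, and C7-C6 reaches half of its change at 63% of that stretch.

Then the shape of the path as a whole. The blind forecast that the path would run in two stages does not hold: the path runs in one stage.

Last stop is the product end of the stretch. What to check there is the three-membered ring around C7 and C6, the new acid at C9, and the distance between the two fragments. 99% into the stretch of the path in which the bonds change, the electronic energy at B3LYP-D3(BJ)/def2-SVP in the gas phase stands at 62.7 kcal/mol above the minimum at the reactant end of the path; C7-C6 is 1.52 Å long (bond order 0.92), C9-O1 is 1.37 Å long (1.03), C7-C9 is 2.71 Å long (0.01), C6-O1 is 2.29 Å long (0.05).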